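Groups around the reacting atoms. In `O=[C:5]1[CH2:2][C@:7](c2ccc(Br)cc2)(C(F)(F)F)[O:6]1` the atom C7 carries a trifluoromethyl group and a phenyl ring with bromine para to C7, and it is also bonded to C2 and O6. That gives C7 four different neighbours and no hydrogen, and it is the one stereocentre as drawn. Next to it, C2 is a methylene group with two hydrogens, and its remaining bond runs to C5. C5 is a carbonyl carbon: it has a double bond to an unlabelled oxygen and single bonds to C2 and O6. O6 bridges C5 and C7. The molecule has one four-membered ring, made of these four atoms in the sequence C5, C2, C7, O6.

The whole step, labelled: `O=[C:5]1[CH2:2][C@:7](c2ccc(Br)cc2)(C(F)(F)F)[O:6]1>>O=[C:5]=[O:6].FC(F)(F)[C:7](c1ccc(Br)cc1)=[CH2:2]`. The step drawn here, read from left to right, is a loss of carbon dioxide from a beta-lactone ([2+2] cycloreversion to an alkene).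

Two bonds of the ring break, C2-C5 and C7-O6. These are the two links between the pair C5 and O6 on one side and the pair C2 and C7 on the other. The C2-C7 bond, single in the reactant, rises to a double bond. The O6-C5 bond, also single in the reactant, rises to a double bond. The bromine stays on its ring, the three fluorines stay on their carbon, and the unlabelled oxygen stays on C5. What is new is carbon dioxide, `O=[C:5]=[O:6]`, with C5 now double-bonded to both oxygens, and the alkene `[CH2:2]=[C:7](c1ccc(Br)cc1)C(F)(F)F`, where C2 is a terminal methylene and C7 bears the aryl and trifluoromethyl groups and is a stereocentre no longer. One molecule goes in and two come out.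

Both barriers are electronic energies in the gas phase, counted from the reactant at its lowest located minimum, on geometries from B3LYP-D3(BJ)/def2-SVP. Between M06-2X/def2-TZVP and ωB97M-V/def2-TZVP this step's barrier moves by -0.7 kcal/mol: from 46.1 kcal/mol to 45.4 kcal/mol. The class's own record, 166 steps computed alike: a median move of -0.6 kcal/mol, eight of ten from -1.2 kcal/mol to 0.0 kcal/mol: this step lies inside that span. A next step of this class computed alike: its barrier at M06-2X/def2-TZVP plus the class's median, give or take 0.6 kcal/mol, is what to expect at ωB97M-V/def2-TZVP: it held in eight of ten or more of these steps. For this step too the sum came within the allowance: 45.5 kcal/mol, 0.1 kcal/mol from its barrier at ωB97M-V/def2-TZVP.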